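For the step `C[CH:8]=[N+:5]=[N-:4].CC(=O)OC[C:9]1=[CH:6]CCC1>>CC(=O)OC[C@@:9]12CCC[C@@H:6]1[N:4]=[N:5][C@H:8]2C`, how high is the barrier, how long are the two forming bonds at the transition state, and what does that transition state look like?

The forecaster saw the structures, the bonds that change, the level and the medium, and it saw no number of the calculation. The step drawn here, read from left to right, is a 1,3-dipolar cycloaddition of a diazo compound to an alkene. Partner A is `C[CH:8]=[N+:5]=[N-:4]`, which bears N4, N5 and C8, and partner B is `CC(=O)OC[C:9]1=[CH:6]CCC1`, which bears C6 and C9. In partner A, C8 carries a methyl group and a hydrogen and is bonded to N5, which is bonded in turn to the terminal N4. In partner B, C9 and C6 share the double bond of a five-membered ring; C9 bears the acetoxymethyl group and C6 bears a hydrogen. Two bonds form, C8-C9 and N4-C6, and a new five-membered ring of C8, C9, C6, N4 and N5 closes. C8-N5 and C9-C6 each drop to a single bond, and C9 ends up as a quaternary centre.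

The forecaster pictured the new carbon-carbon bond forming at the fully substituted carbon C9. It reasoned that the methyl group on C8 and the acetoxymethyl group on C9 would get in each other's way at that bond. The forecaster expected this to lengthen C8-C9 at the transition state relative to N4-C6. It also reasoned that the quaternary centre would raise the barrier above that of a simple terminal alkene. The forecaster judged the transition state to be early since both forming bonds would stay beyond covalent lengths and the alkene would be only partly pyramidalised.

The answer starts with the geometry. The optimised saddle point has a C8-C9 distance of 2.31 Å at the transition state. The forecast of 2.36 Å for C8-C9 is 0.05 Å longer than the calculated value and counts as a hit. For the other new bond, the same structure has an N4-C6 distance of 2.23 Å. The forecast of 2.16 Å for N4-C6 is 0.07 Å shorter than the calculated value and counts as a hit. The drawn product carries a C8-C9 distance of 1.56 Å at the product end of the path and an N4-C6 distance of 1.48 Å.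

Next comes the bonding. Here the charges are IAO charges and the bond orders are of Wiberg's kind, in the IAO basis, at B3LYP-D3(BJ)/def2-SVP. The saddle point holds a C8-C9 bond order of 0.32 at the transition state and an N4-C6 bond order of 0.31. The bonds of the two starting molecules stand at a C8-N5 bond order of 1.28, a C9-C6 bond order of 1.51 and an N5-N4 bond order of 2.26. Along the path C8-C9 and N4-C6 change together, and along the path the bonds change in one stage. C8-C9 has covered 33% of the way to its product bond order at the transition state, and N4-C6 has covered 31% of the way to its product bond order. The two forming bonds have made 32% of their change in bond order on average. The blind forecast that the transition state would be early holds: this is an early transition state.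

What of the charges and the frontier orbitals? At the saddle point, partner A has given up 0.07 e of charge at the transition state, and partner B has taken up 0.07 e of charge at the transition state. On the carbon of the diazo end, the path starts with a charge of -0.24 e on C8 at the reactant end of the path and arrives at a charge of -0.13 e on C8 at the transition state. On the nitrogen end, the same comparison sets a charge of -0.17 e on N4 at the reactant end of the path beside a charge of -0.11 e on N4 at the transition state. The separate molecules offer the HOMO of partner A at -5.7 eV at B3LYP-D3(BJ)/def2-SVP and the LUMO of partner A at -1.2 eV at B3LYP-D3(BJ)/def2-SVP on one side. On the other side stand the HOMO of partner B at -6.6 eV at B3LYP-D3(BJ)/def2-SVP and the LUMO of partner B at 0.1 eV at B3LYP-D3(BJ)/def2-SVP. The gap from the HOMO of partner B to the LUMO of partner A at B3LYP-D3(BJ)/def2-SVP, 5.4 eV, is smaller than the gap from the HOMO of partner A to the LUMO of partner B at B3LYP-D3(BJ)/def2-SVP, 5.8 eV.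

The last question is the energy. For all that follows, the level is ωB97M-V/def2-TZVP//B3LYP-D3(BJ)/def2-SVP in the gas phase, the energies are given in electronic energy and a barrier is counted from the separated molecules, unless something else is named. Over the whole step, the calculation gives a reaction energy that comes to -42.1 kcal/mol between the separate, relaxed molecules of the two sides, in electronic energy at ωB97M-V/def2-TZVP//B3LYP-D3(BJ)/def2-SVP in the gas phase. Reaching the saddle geometry asks of partner A 19.0 kcal/mol of electronic energy to distort partner A into its transition-state shape at B3LYP-D3(BJ)/def2-SVP in the gas phase. Partner B needs 8.8 kcal/mol of electronic energy to distort partner B into its transition-state shape at B3LYP-D3(BJ)/def2-SVP in the gas phase. Once distorted, the two meet with an electronic interaction energy of -16.8 kcal/mol between the two distorted partners at the transition state at B3LYP-D3(BJ)/def2-SVP in the gas phase. The 19.0 kcal/mol of electronic energy to distort partner A, the 8.8 kcal/mol of electronic energy to distort partner B and the electronic interaction energy of -16.8 kcal/mol between them add up to the barrier of 11.0 kcal/mol in electronic energy above the separated molecules at B3LYP-D3(BJ)/def2-SVP in the gas phase. The climb itself comes out as a barrier of 14.8 kcal/mol above the separated molecules, in electronic energy at ωB97M-V/def2-TZVP//B3LYP-D3(BJ)/def2-SVP in the gas phase. The blind forecast of 19.0 kcal/mol for the barrier in electronic energy above the separated molecules at ωB97M-V/def2-TZVP//B3LYP-D3(BJ)/def2-SVP in the gas phase lies 4.2 kcal/mol over the calculated value.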